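`O=[S@:9]1[CH2:3][C:2](c2ccccc2F)=[CH:4][CH2:1][O:5]1>>O=[S:9]=[O:5].Fc1ccccc1[C:2](=[CH2:3])[CH:4]=[CH2:1]`

`O=[S@@:9]1[CH2:3][CH:2]=[CH:4][CH2:1][O:5]1>>O=[S:9]=[O:5].[CH2:3]=[CH:2][CH:4]=[CH2:1]`

The pair shown is made of two reactions of a single class: from left to right as drawn, a retro-hetero-Diels-Alder loss of sulfur dioxide from a sultine to a diene each time.

In both the 2-fluorophenyl member and the hydrogen member, the left-hand side is a single molecule: a six-membered ring of S9, C3, C2, C4, C1 and O5, with a double bond between C2 and C4 and a second oxygen on S9 outside the ring. In both, the right-hand side holds two molecules: sulfur dioxide, with S9 bonded to O5 and that second oxygen, and an open chain of four carbons in the sequence C3, C2, C4, C1. Two ring bonds are gone on the right-hand side, C3-S9 and C1-O5. C3-C2, C4-C1 and O5-S9 each rise to a double bond, and C2-C4 drops to a single bond.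

One group is changed. The 2-fluorophenyl member carries a 2-fluorophenyl group on C2, and the hydrogen member carries a hydrogen there. C2 is an end of neither broken bond. It stands next to C3, an end of C3-S9, and it is itself an end of both C3-C2 and C2-C4. On the right-hand side the group is on C2 of the chain, between C3 and C4.

Reaction energies are ranked with their signs, the more negative being the lower, and not ranked at 1.0 kcal/mol or less apart; for both members the reaction energy is taken between the separate, relaxed molecules of the two sides, right-hand side less left-hand side; the same structures, optimised at B3LYP-D3(BJ)/def2-SVP, are used for both kinds of energy, and the harmonic frequencies come from that level; the level B3LYP-D3(BJ)/def2-SVP and the gas phase are common to the four reaction energies; in the free energies the temperature is 298.15 K and each molecule is an ideal gas at 1 atm; where one molecule becomes two, vibration is traded for the free motion of a further molecule, and the entropy so gained puts the reaction energy in free energy below the electronic one.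

The reaction energies in electronic energy are 17.2 kcal/mol (the 2-fluorophenyl member) and 14.4 kcal/mol (the hydrogen member): the hydrogen member is lower in reaction energy by 2.8 kcal/mol.

The 2-fluorophenyl member has a reaction energy of 0.8 kcal/mol in free energy, the hydrogen member one of -1.6 kcal/mol; the hydrogen member's reaction energy is the lower of the two, by 2.4 kcal/mol.

The difference, the hydrogen member's reaction energy less the 2-fluorophenyl member's, is itself a reaction energy: that of a formal exchange, the hydrogen member's reaction run forwards and the 2-fluorophenyl member's run backwards.

Between electronic energy and free energy the shifts in reaction energy are -16.4 kcal/mol for the 2-fluorophenyl member, -16.0 kcal/mol for the hydrogen member: the difference goes from -2.8 kcal/mol to -2.4 kcal/mol, a change of 0.4 kcal/mol.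

Within the class (240 counted pairs from 221 reactions), a reaction energy shifts by 16.3 kcal/mol in the median, a difference by 0.4 kcal/mol (sizes only); eight in ten differences change by 0.7 kcal/mol at most; of 132 pairs with a lower member in electronic energy, that member is still the lower in free energy in 121, the other one in none, and the call is too close in 11; this pair was itself counted.

If a further pair from the class is to be judged, the difference in electronic energy serves as the estimate in free energy, to within 0.7 kcal/mol eight times out of ten; the lower member stays the lower in 121 of 132 pairs that can be ranked; for a single reaction energy the median shift is 16.3 kcal/mol, two times the difference's 0.4 kcal/mol or more; the 0.7 kcal/mol reflects how the differences scatter, not how accurate the harmonic treatment is.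

This pair's own difference changes by 0.4 kcal/mol between the two settings, within the rule's 0.7 kcal/mol; and the hydrogen member keeps the lower reaction energy from electronic energy to free energy.

How often such an estimate holds was counted on some computed cases of the class; for further cases it may hold less often.

A basis as small as def2-SVP describes oxidised sulfur poorly. On the same geometries the more reliable ωB97M-V/def2-TZVP gives electronic reaction energies of +10.6 kcal/mol for the 2-fluorophenyl member and +8.8 kcal/mol for the hydrogen member. In free energy that makes -5.8 kcal/mol for the 2-fluorophenyl member, which is downhill, not uphill.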